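On seeing `[cH:1]1[c:2](OC)nc(NC(NS(c2ccccc2C(=O)OCCBr)(=O)=O)=O)n[c:4]1Cl.F[C:8](F)F>>O(C(c1c(cccc1)S(=O)(=O)NC(NC1=N[C:4]([C@@H:1]([C:2](=N1)OC)[C:8](F)(F)F)Cl)=O)=O)CCBr` the forecaster thought first of what the ring would give up. It reasoned that no bond would break, so the only real cost should be a partial loss of aromatic character. A strong new carbon-carbon bond should more than repay that cost, and the step should be clearly exothermic.

The change drawn is an addition of a small carbon radical to a carbon of a six-membered aromatic ring. In the substrate, C1 carries the one hydrogen on the ring and stands between C2, which bears the methoxy group, and C4, which bears the chlorine. In the product, C1 bears the hydrogen and the trifluoromethyl group. C1-C8 is the one bond that forms, and none breaks.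

The forecaster judged the trifluoromethyl radical to be strongly electrophilic and pyramidal, and it thought that the radical would need little reorganisation. It reasoned that the methoxy oxygen would donate strongly into C1, and that this would leave C1 the least depleted carbon of the ring. It also expected the chlorine and the neighbouring ring nitrogen to stabilise the radical developing at C4. Polar charge transfer from the ring to the incoming radical should lower the barrier, and attraction at long range should offset some of the intrinsic cost. The forecaster concluded that the electronic barrier would be positive. A clearly exothermic step should have an early transition state, and the forming C1-C8 bond should therefore be long there.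

Barriers start from the separate molecules, in gas-phase electronic energy. The source of both energies and geometries is a neural network potential, OrbMol v2.

Read from left to right, the step has a reaction energy of -23.0 kcal/mol between the separated, relaxed molecules of both sides. For the height of the step, the calculation arrives at a barrier that comes to 2.8 kcal/mol. The blind forecast of 3.0 kcal/mol for the barrier lies 0.2 kcal/mol over the calculated value. The barrier is that of a single starting conformer.

The ring bonds beside the new one are the next question. The computed geometry has C1-C4 at 1.37 Å in the path's first minimum and C2-C1 at 1.40 Å in the path's first minimum. Next come C1-C4 at 1.40 Å at the saddle point and C2-C1 at 1.42 Å at the saddle. The remaining pair is C1-C4 at 1.50 Å at the product end and C2-C1 at 1.51 Å at the path's product end.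

The new bond shows C1-C8 at 1.54 Å at the end of the path and C1-C8 at 2.22 Å at the saddle point. The forecast of 2.32 Å for C1-C8 is 0.10 Å longer than the calculated value. The potential was trained to match ωB97M-V/def2-TZVPD. One shift fitted to DFT on like steps raised the energy of the separated reactants by four tenths of a kcal/mol.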